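What was the forecaster's first thought on seeing the two structures? The forecaster thought of a cycloaddition of a four-carbon diene unit to one double bond of a ring. Let me fix the names before we go on: partner A is `[CH2:7]=[CH:5][C:8](=[CH2:3])C`, which bears C3, C5, C7 and C8, and partner B is `O=C1C=CC(=O)[C:4](Cl)=[CH:9]1`, which bears C4 and C9. You can read the bookkeeping off the drawings. C7-C9 forms and C3-C4 forms, and a new six-membered ring closes onto the ring that is already there. C4 carries the chlorine, C9 carries a hydrogen, and C8 carries the methyl group.

Now follow the reasoning toward the lengths. The forecaster reasoned that the chlorine on C4 would hamper bonding at that carbon. It therefore expected C7-C9 to be the tighter of the two contacts at the saddle point, and it expected C3-C4 to stay long there.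

How high would the barrier be? The forecaster judged the ring partner to be reactive and the diene to be ordinary, and it expected the chlorine to add something to the cost. Where on the path would the saddle point lie? The forecaster reasoned that a reaction releasing energy with long forming bonds should have an early transition state.

So much for the structures alone; now you may look at the optimised saddle point. There the reacting atoms form a ring of six atoms, in the endo arrangement. Start with the hydrogen-bearing end, where the geometry has C7-C9 at 2.12 Å at the transition state. On this distance, the forecast of 2.15 Å for C7-C9 was 0.03 Å too long, which counts as a hit. And the chlorine-bearing end? The same structure has C3-C4 at 2.34 Å. The forecast of 2.55 Å for C3-C4 was 0.21 Å too long.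

How far have the bonds come at that point? A word on definitions is needed: charges are IAO charges and bond orders are Wiberg bond orders in the IAO basis, at B3LYP-D3(BJ)/def2-SVP. By that measure C7-C9 has covered 42% of the way to its product bond order at the transition state, and C3-C4 has covered 29% of the way to its product bond order. Averaged over the pair, the two forming bonds have made 35% of their change in bond order on average. As to the place of the saddle point on the path, the blind forecast that the transition state would be early holds: the saddle point is early.

That leaves the energy, and you need the convention before any value: what follows is electronic energy at ωB97M-V/def2-TZVP on geometries from B3LYP-D3(BJ)/def2-SVP in the gas phase wherever nothing else is named, with each barrier counted from the separated molecules. The end of the path comes with a -47.0 kcal/mol reaction energy in electronic energy between the separate, relaxed molecules of the two sides at ωB97M-V/def2-TZVP//B3LYP-D3(BJ)/def2-SVP in the gas phase. For the climb, the calculation gives a 14.0 kcal/mol barrier in electronic energy above the separated molecules at ωB97M-V/def2-TZVP//B3LYP-D3(BJ)/def2-SVP in the gas phase. Set against that figure, the blind forecast of 20.0 kcal/mol for the barrier in electronic energy above the separated molecules at ωB97M-V/def2-TZVP//B3LYP-D3(BJ)/def2-SVP in the gas phase was 6.0 kcal/mol too high.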